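In `CC(=O)[C:9]#[N+:1][S-:8].C[C:5](C)=[N:4]CC#N>>CC(=O)[C:9]1=[N:1][S:8][N:4](CC#N)[C:5]1(C)C`, the bonds to be made are C9-C5 and S8-N4. As drawn, from left to right, this step is a 1,3-dipolar cycloaddition of a nitrile sulfide to an imine. This way round is one of two ways in which these two partners could add; calculation alone does not settle which way such partners take in an experiment.

What are the two starting molecules? The nitrile sulfide `CC(=O)[C:9]#[N+:1][S-:8]` is an open chain, with a triple bond between C9 and N1 and with S8 as its end atom, bonded to N1. N1 carries a formal positive charge and S8 a formal negative one. The imine `C[C:5](C)=[N:4]CC#N` has a double bond between C5 and N4.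

What is the product? The molecule `CC(=O)[C:9]1=[N:1][S:8][N:4](CC#N)[C:5]1(C)C` is a neutral five-membered ring of two carbons, two nitrogens and one sulfur. Its ring order is C9, N1, S8, N4, C5, and C5 closes back onto C9.

What becomes of the bonds that were already there? C9-N1, a triple bond on the left, is drawn as a double bond on the right. C5-N4 drops to a single bond. No bond is drawn as broken, and the formal charges on N1 and S8 are gone.

What sits at the reacting atoms? C9 bears an acetyl group, C5 bears two methyl groups and N4 bears a cyanomethyl group. None of the five ring atoms carries a hydrogen.

Both levels are run on one set of geometries, from B3LYP-D3(BJ)/def2-SVP; a reaction energy is the difference between the separate, relaxed molecules of the two sides; electronic energies in the gas phase are used throughout. This step's reaction energy reads -32.2 kcal/mol at B3LYP-D3(BJ)/def2-SVP and -41.6 kcal/mol at ωB97M-V/def2-TZVP, a shift of -9.4 kcal/mol. Within the class, over 69 counted steps, the shift has its median at -5.4 kcal/mol; -6.8 kcal/mol to -4.4 kcal/mol holds eight of ten; not among those counted, this step lies under that span. As to a further step of the class, its reaction energy at B3LYP-D3(BJ)/def2-SVP less 5.4 kcal/mol stands for the one at ωB97M-V/def2-TZVP, with a margin of 1.4 kcal/mol, as far as that span reaches from the median; it is the shift's spread that the margin measures: how near either level comes to the true value is another matter. This step by the rule: -32.2 kcal/mol less 5.4 kcal/mol comes to -37.6 kcal/mol, where ωB97M-V/def2-TZVP gives -41.6 kcal/mol, a gap of 4.0 kcal/mol, outside the margin.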